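The step at issue is `CC(N)[CH2:6][NH:3][CH:5](C)[CH:9](C)C>>C[C@H](N)/[CH:6]=[NH+:3]/[CH-:5]C.C[CH2:9]C`, and the groups on and next to its reacting atoms can be read from the left-hand side. Steps of two public data sets, computed anew, with the same pattern of forming, breaking and order-changing bonds between the same elements make up its class. The reactant `CC(N)[CH2:6][NH:3][CH:5](C)[CH:9](C)C` is a diamine in which the secondary amine nitrogen N3, bearing one hydrogen, links two carbon chains. On one side of N3 lies C6, a methylene carbon carrying H6 and one further hydrogen; its remaining neighbour is a carbon that bears a primary amino group, a methyl group and a hydrogen. On the other side of N3 lies C5, a methine carbon bearing a methyl group and a hydrogen. C5 is also bonded to C9, the central carbon of an isopropyl group, which carries two methyl groups and one hydrogen of its own. Two bonds break and one forms: the C5-C9 bond breaks, the C6-H6 bond breaks, and a new C9-H6 bond forms. H6 ends on C9, and the isopropyl unit departs as propane, `C[CH2:9]C`. In the other product, `C[C@H](N)/[CH:6]=[NH+:3]/[CH-:5]C`, C6-N3 rises to a double bond, and C6 retains one hydrogen. N3 bears a formal positive charge and retains its hydrogen, while C5 bears a formal negative charge, its methyl group and its hydrogen. C5-N3 is drawn as a single bond on both sides of the reaction. At the saddle point the reacting atoms C5, N3, C6, H6 and C9 form a ring of five atoms. The geometries come from B3LYP-D3(BJ)/def2-SVP; the barriers, electronic energies in the gas phase, count from the minimum at the reactant end of the path. From B3LYP/def2-SVP to B3LYP-D3(BJ)/def2-SVP this step's barrier goes from 74.6 kcal/mol to 74.7 kcal/mol: by +0.1 kcal/mol. The class's own record, 79 steps computed alike: a median move of -0.2 kcal/mol, eight of ten from -0.6 kcal/mol to +0.7 kcal/mol: this step lies inside that span. The class's median move, -0.2 kcal/mol, is small: what counts on a next step of this class computed alike is the allowance: the barrier at B3LYP/def2-SVP with the median added came within 0.9 kcal/mol of the barrier at B3LYP-D3(BJ)/def2-SVP in eight of ten or more of these steps. For this step the sum is 74.4 kcal/mol and the barrier at B3LYP-D3(BJ)/def2-SVP 74.7 kcal/mol: 0.3 kcal/mol apart, within the allowance; with nothing added the two barriers lie 0.1 kcal/mol apart; this step is itself among the 79 steps counted. On the same geometries the more reliable ωB97M-V/def2-TZVP gives this step a barrier of 84.3 kcal/mol.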